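`[Au+:5]<-1(<-[P:6](c2ccccc2-c2ccccc2)(C(C)(C)C)C(C)(C)C)<-[C:1](CN[C:4](=[O:3])CC[C@H]2C(=O)NC(=O)c3cccn23)#[CH:2]1`

A: The organic partner is a terminal alkyne, held side-on by Au5 through C1 and C2: `[Au+:5]<-1(<-[P:6](c2ccccc2-c2ccccc2)(C(C)(C)C)C(C)(C)C)<-[C:1](CN[C:4](=[O:3])CC[C@H]2C(=O)NC(=O)c3cccn23)#[CH:2]1>>[Au:5](<-[P:6](c1c(-c2ccccc2)cccc1)(C(C)(C)C)C(C)(C)C)/[CH:2]=[C:1]1\C[NH+]=[C:4]([O:3]1)CC[C@H]1C(NC(c2cccn21)=O)=O`.

B: From C1 a methylene leads to an amide nitrogen, and the amide carbon C4 bears O3 and a chain of methylene groups. That chain ends on a ring carbon bonded to a pyrrole nitrogen and to an imide carbonyl, and the imide ring is fused to the pyrrole.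

A: The geometries and energies were taken from OrbMol v2, which is a neural network potential.

B: How do we read the links to the metal?

A: Arrows mark ligand atoms that lend electrons to the metal, and arrows from neighbouring carbons stand for one side-on hold.

B: What else sits on the metal?

A: At the start Au5 bears a biphenylyl di-tert-butylphosphine. The system holds one positive charge, and no counterion was included.

B: Which atoms move?

A: As drawn, C1-O3 forms while Au5-C1 breaks. The step is the closure of a five-membered ring by an amide oxygen on a gold-bound alkyne.

B: In the end drawing the new ring holds C1, the methylene, the nitrogen, C4 and O3. Au5 sits on C2, which keeps its hydrogen, and the ring nitrogen carries a hydrogen and the positive charge.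

A: The other steps of the cycle were not computed.

B: How far apart are C1 and O3 along the way?

A: C1-O3 is 2.02 Å at the top of the barrier and 1.48 Å in the final form.

B: Has Au5 already left C1 at the transition state?

A: At the top of the barrier Au5-C1 reads 2.77 Å; it is 2.33 Å in the starting form and 2.98 Å in the final form.

B: Does Au5 settle onto C2 meanwhile?

A: Au5-C2 runs from 2.24 Å through 2.11 Å at the top of the barrier to 2.06 Å.

B: What happens to the alkyne and to the amide?

A: C2-C1 is 1.22 Å in the starting form, 1.25 Å at the top of the barrier and 1.31 Å in the final form. O3-C4 passes from 1.21 Å in the starting form to 1.24 Å at the top of the barrier and to 1.29 Å in the final form.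

B: Does the phosphorus stay in line with Au5 and C2?

A: The angle P6-Au5-C2 passes from 178° at the top of the barrier to 177° in the final form.

B: Now the energies, and how were they obtained?

A: OrbMol v2 approximates ωB97M-V/def2-TZVPD; a small network taught at that level on similar steps corrected the electronic energies.

B: What does the passage to the new ring cost?

A: The zero is the first minimum, in gas-phase electronic energy, save where noted. The step takes a climb of 6.5 kcal/mol in electronic energy to the saddle point. One starting conformer lies behind the barrier.

B: The thermal treatment gives 6.7 kcal/mol as the free energy of activation at 298 K and one atmosphere (low modes treated after Grimme).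

A: The thermal terms were taken from the potential without the correction.

B: Where does the step finish?

A: The step ends 3.1 kcal/mol below its start in electronic energy. The final form then faces a return barrier of 9.6 kcal/mol in electronic energy. The free energy of the step at 298 K comes to -2.3 kcal/mol.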